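I start with what the forecaster could see. It had the two drawn molecules, the product, and the list of bonds that change. It knew the method and the medium. It had no energy, no length, no bond order from any calculation.

I look at the same drawings. Partner A is `[CH2:7]=[CH:9][CH:8]=[CH2:5]`, which bears C5, C7, C8 and C9, and partner B is `[CH2:3]=[C:6](C)C(C)=O`, which bears C3 and C6. The product is `CC(=O)[C@:6]1(C)[CH2:5][CH:8]=[CH:9][CH2:7][CH2:3]1`, a ring of six carbons. Two new bonds are needed. C7-C3 forms. C5-C6 forms. In the drawings C9-C8 rises to a double bond. C7-C9 drops to a single bond, and C8-C5 drops to a single bond. C3-C6 drops to a single bond too. C3 is a methylene end. C6 bears a methyl group and the acetyl group.

Now the forecast, step by step. The forecaster reasoned that the carbonyl group next to the double bond would polarise it toward the methylene end. It expected bond making to be easiest at that end. The forecaster thought that the carbon with the methyl and acetyl groups would be harder to approach. So it expected one new bond to be short at the saddle point and the other to be long. For the barrier, the forecaster assumed a plain four-carbon partner and a ketone of only moderate activation. It reasoned that joining two molecules into one would add an entropic cost. It expected the methyl group to add to the cost as well. The forecaster judged that one bond advanced and one bond long should put the transition state in the middle of the path.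

That is all it had. I turn to the calculation and take geometry before energy.

The reacting atoms form a ring of six atoms at the saddle point, which is exo, with the acetyl carbonyl group s-cis to the reacting C3-C6 double bond. What is the distance at the methylene end? The optimised structure has a C7-C3 distance of 2.07 Å at the transition state. On this length, the forecast of 2.15 Å for C7-C3 was 0.08 Å too long, which counts as a hit. I commit to that and move to the other contact. There the saddle point shows a C5-C6 distance of 2.55 Å. The forecast of 2.50 Å for C5-C6 was 0.05 Å too short, which counts as a hit. Side by side, C7-C3 at the transition state, 2.07 Å, is shorter than C5-C6, 2.55 Å.

Lengths are one measure. I want a second one. A word on definitions comes in here: the bond orders are of Wiberg's kind, in the IAO basis and the charges are IAO charges. By that measure, the bond order of C5-C6 at the transition state, 0.23, is smaller than that of C7-C3, 0.45. The vibration that carries the system over the top is a single imaginary frequency of 437i cm-1. In that motion, of the stretching of the two forming bonds in the imaginary mode, C7-C3 makes up 70%.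

Does charge move between the two molecules? In the computed structure partner A has given up 0.08 e of charge at the transition state.

Now the energy. The convention comes before anything else: what follows is free energy (low modes after Grimme, 1 M) at B3LYP-D3(BJ)/def2-SVP in the gas phase wherever nothing else is named, with each barrier counted from the separated molecules. I begin with the parts. Bending the molecules costs something, and the electronic distortion energy of partner B at B3LYP-D3(BJ)/def2-SVP in the gas phase, 12.5 kcal/mol, is smaller than that of partner A, 17.5 kcal/mol. Against that stands an electronic interaction energy of -17.4 kcal/mol between the two distorted partners at the transition state at B3LYP-D3(BJ)/def2-SVP in the gas phase. The balance is given directly: the 17.5 kcal/mol of electronic energy to distort partner A, the 12.5 kcal/mol of electronic energy to distort partner B and the electronic interaction energy of -17.4 kcal/mol between them add up to the barrier of 12.6 kcal/mol in electronic energy above the separated molecules at B3LYP-D3(BJ)/def2-SVP in the gas phase.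

The parts are done. I move on to the quantity that was asked for. The calculation finds a 25.7 kcal/mol barrier in free energy (low modes after Grimme, 1 M) above the separated molecules at B3LYP-D3(BJ)/def2-SVP in the gas phase. Regarding the height, the blind forecast of 30.0 kcal/mol for the barrier in free energy (low modes after Grimme, 1 M) above the separated molecules at B3LYP-D3(BJ)/def2-SVP in the gas phase was 4.3 kcal/mol too high.

One question is left. Where on the path does the saddle point sit? I go back to the bond orders and ask how far each new bond has come. At the methylene end, C7-C3 has made 45% of its change in bond order at the transition state. At the other end, C5-C6 has made 23% of its change in bond order. For the pair, the two forming bonds have made 34% of their change in bond order on average. As to position, the blind forecast that the transition state would be central does not hold: this is an early transition state.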